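From `C/[N+:7]([CH2-:6])=[CH:2]/[C:9](C)=O.C[CH:8]=[CH2:5]>>C[N:7]1[CH2:6][C@@H:8](C)[CH2:5][C@H:2]1[C:9](C)=O` the bonds to name are C2-C5 and C6-C8, both new, with no drawn bond lost outright. The step drawn here, read from left to right, is a 1,3-dipolar cycloaddition of an azomethine ylide to an alkene. The ylide carries its positive charge on N7, which holds a methyl group, a double bond to C2 and a single bond to C6. C6 is a methylene carbon with the negative charge. C2 bears one hydrogen and an acetyl group, joined through the carbonyl carbon C9. The alkene is propene: C5 is its methylene end, and C8 bears one hydrogen and a methyl group. C5-C8 drops to a single bond. C2-C5 joins the acetyl-bearing carbon of the ylide to the methylene end of propene, and C6-C8 joins the methylene carbon of the ylide to the methyl-bearing carbon of propene. In the product N7 has three single bonds and no formal charge, and the new five-membered ring contains four carbons and that nitrogen. C2 and C8 are stereocentres as drawn. The level is B3LYP-D3(BJ)/def2-SVP throughout, and the kind of energy is electronic; the geometries are those optimised in the gas phase, and a solvent model enters by single-point energies on them; a barrier is counted from the separated molecules. In the gas phase this step's barrier is 2.0 kcal/mol; in a conductor-like polarizable continuum model of toluene it is 3.5 kcal/mol; that makes a shift of +1.5 kcal/mol. With 112 steps of this class counted, the shift of the barrier has +1.3 kcal/mol as its median and +1.0 kcal/mol to +1.9 kcal/mol as the span of eight in ten; this step is one of the counted; it lies within that span. Turning to a further step of this class, add 1.3 kcal/mol to the value in the gas phase, and the result estimates that step's barrier in the conductor-like model of toluene, the margin being 0.6 kcal/mol (so far does the span reach from its median); what the margin covers is the shift's spread among the counted steps, not a model's error. Taking this step as the case, 2.0 kcal/mol plus 1.3 kcal/mol is 3.3 kcal/mol; the calculation in the conductor-like model of toluene gives 3.5 kcal/mol, so that 0.2 kcal/mol lies between the two, inside the margin; without the 1.3 kcal/mol of the rule the gap is 1.5 kcal/mol.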